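`C[C:6](C)=[C:7]=O.COC[C:8]#[CH:5]>>COC[C:8]1=[CH:5][C:7](=O)[C:6]1(C)C`

`C[C:6](C)=[C:7]=O.Cl[C:8]#[CH:5]>>C[C:6]1(C)[C:7](=O)[CH:5]=[C:8]1Cl`

The two reactions shown share their class: either one, taken from left to right as drawn, is a [2+2] cycloaddition of a ketene with an alkyne to a cyclobutenone.

Single change between the two structures: the group on C8 of the alkyne. The methoxymethyl member carries a methoxymethyl group there, the chloro member a chlorine atom. On the left-hand side of each reaction stand two separate molecules: the ketene, with C6 bearing two methyl groups and double-bonded to C7, and a terminal alkyne, with C5 triple-bonded to C8. On the right-hand side stands one molecule, a cyclobutenone with a ring of four carbons. In both members the right-hand side has two bonds that the left-hand side lacks: C6-C8 forms, and C7-C5 forms. These close the ring of C5, C6, C7 and C8. No bond is lost outright: C6-C7 drops to a single bond, and C5-C8 drops to a double bond. The changed group sits directly on C8, an atom whose bonds change, on each side. In the methoxymethyl member the methylene carbon of the group is the atom bonded to C8; in the chloro member it is the chlorine. On the right-hand side C8 is the ring carbon with the double bond to C5 and the new bond to C6.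

The reaction energies compared come from the single level B3LYP-D3(BJ)/def2-SVP, for the gas phase; reactants and products keep the structures optimised at B3LYP-D3(BJ)/def2-SVP, where their harmonic frequencies are computed as well; lower means further towards the negative; at 1.0 kcal/mol or less apart, two reaction energies are too close to call; one definition serves both members: right-hand side less left-hand side, taken between the separate, relaxed molecules of the two sides; each free energy is that of ideal gases at 1 atm and 298.15 K; two molecules end as one in both reactions: translation and rotation are given up for vibration, a loss of entropy that the free energy counts and the electronic energy does not.

In electronic energy the reaction energy of the methoxymethyl member is -47.9 kcal/mol and that of the chloro member -55.1 kcal/mol; the chloro member's reaction energy is the lower of the two, by 7.2 kcal/mol.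

The methoxymethyl member has a reaction energy of -31.1 kcal/mol in free energy, the chloro member one of -40.0 kcal/mol: the chloro member is lower in reaction energy by 8.9 kcal/mol.

The difference, the chloro member's reaction energy less the methoxymethyl member's, is itself a reaction energy: that of a formal exchange, the chloro member's reaction run forwards and the methoxymethyl member's run backwards.

From electronic energy to free energy, +16.8 kcal/mol is the shift of the methoxymethyl member's reaction energy and +15.1 kcal/mol that of the chloro member's: the difference goes from -7.2 kcal/mol to -8.9 kcal/mol, a change of 1.7 kcal/mol.

Within the class (63 counted pairs from 55 reactions), the median shift of a reaction energy is 15.6 kcal/mol in size, the median change of a difference 0.6 kcal/mol; eight in ten differences change by 1.5 kcal/mol or less; of 57 pairs with a lower member in electronic energy, that member is still the lower in free energy in 54, the other one in none, and the call is too close in 3; this pair was itself counted.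

Looking ahead to the next pair of this class, the difference in free energy can be put equal to the one in electronic energy, a rule that is off by 1.5 kcal/mol or less eight times out of ten; the ranking is kept in 54 of 57 ranked pairs; single reaction energies are shifted at least twice as much, 15.6 kcal/mol against 0.6 kcal/mol in the median; the accuracy of the harmonic treatment is not what these counts test.

For this pair the rule is off by 1.7 kcal/mol, a miss outside the 1.5 kcal/mol that covers eight pairs in ten; and the chloro member keeps the lower reaction energy from electronic energy to free energy.

How often such an estimate holds was counted on some computed cases of the class; for further cases it may hold less often.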